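The forecaster could see the two drawn structures, the list of bonds that change, the level of theory and the medium; no energy, no length and no bond order of the calculation was at hand. The reactant is `C[C:7](C[C@@H:6](C)[CH:1]=O)=[CH2:9]` and the product is `C[C@@:7]1([CH2:9][CH:1]=O)C[C@H:6]1C`. In the reactant the formyl carbon C1 is bonded to C6, the carbon that bears a methyl group, and one methylene group separates C6 from C7, the inner carbon of a double bond to the terminal methylene C9. In the product C1 is bonded to C9, and C6, C7 and the methylene group between them make up a three-membered ring. Between the two pictures C6-C1 breaks, C1-C9 forms and C6-C7 forms, while C7-C9 drops to a single bond. The four reacting atoms C1, C6, C7 and C9 form a ring of four atoms at the transition state.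

The forecaster reasoned that a thermal shift of a carbon group over the double bond is intrinsically difficult. It reasoned that the orbital topology would demand a geometry that is hard to reach. The forecaster pictured partial bonds on all four reacting atoms at once. It thought that the carbonyl group could take up some of what builds on C1, and that the methyl groups on C7 and C6 should support their centres. The forecaster concluded that the barrier would nevertheless be high, since the electronic reorganisation was thought to be large. The transition state was expected to be central. The breaking C6-C1 bond and the forming C6-C7 bond should, in the forecaster's view, both be stretched to about the same length.

The geometry comes next. The calculation gives lengths of 2.07 Å for C6-C7 and 1.66 Å for C1-C9 and 1.93 Å for C6-C1 at the transition state. For what follows on the bonds, the charges are IAO charges and the bond orders are of Wiberg's kind, in the IAO basis, at B3LYP-D3(BJ)/def2-SVP on the data set's geometries. The calculation finds C1-C9 with a bond order of 0.75 at the transition state, C6-C1 with a bond order of 0.57 and C6-C7 with a bond order of 0.25. The former double bond appears as C7-C9 with a bond order of 1.15. On the shares of change: C1-C9 has made 75% of its change in bond order, and C6-C1 has made 42% of its change in bond order. For the ring-closing bond, C6-C7 has made 26% of its change in bond order. Over the set, on average the three forming and breaking bonds stand at 47% of their change in bond order. The charges on the four-membered ring alternate in sign: the calculation gives C1 with a charge of 0.21 e, C9 with a charge of -0.32 e and C7 with a charge of 0.19 e, and then C6 with a charge of -0.19 e.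

The question of height remains. On the convention: what follows is electronic energy at B3LYP-D3/TZVP in the gas phase wherever nothing else is named, with each barrier counted from the reactant as the data set optimised it on its own. The RGD1 data set gives the energies, at B3LYP-D3/TZVP; ours, on the set's geometries, are the bond orders and charges, at B3LYP-D3(BJ)/def2-SVP; the set assigned the saddle point to this reaction with a trained classifier, and it reports no path followed from it at a DFT level. The calculation gives a barrier of 69.0 kcal/mol in electronic energy at B3LYP-D3/TZVP in the gas phase (above the reactant as the data set optimised it on its own). Between the two sides it gives a reaction energy in electronic energy at B3LYP-D3/TZVP in the gas phase (between the molecules of the two sides, each as the data set optimised it on its own) that comes to 7.6 kcal/mol. For the back reaction it gives a reverse barrier of 61.3 kcal/mol in electronic energy at B3LYP-D3/TZVP in the gas phase (above the product as the data set optimised it on its own).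

The verdicts are taken item by item. On the height: the blind forecast of 46.0 kcal/mol for the barrier in electronic energy at B3LYP-D3/TZVP in the gas phase (above the reactant as the data set optimised it on its own) lies 23.0 kcal/mol under the calculated value. On the position of the saddle point: the blind forecast that the transition state would be central holds: the saddle point is central. On the ring-closing distance: the blind forecast of 2.15 Å for C6-C7 at the transition state is 0.08 Å longer than the calculated value and counts as a hit. On the breaking bond: the forecast of 2.20 Å for C6-C1 is 0.27 Å longer than the calculated value.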